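How close can someone come to this step's barrier and transition state from the drawn structures alone, and how far off does that reasoning land, item by item?

The person in question, whom I will call the forecaster, could see the structures, the bonds that change, the level, the medium and what was being asked. No number of the calculation was in view: no energy, no length, no orbital. Here is the step as it was drawn: `[CH:9]#[N+:1][S-:3].COC(=O)[C:5]#[C:6]C(C)(C)C>>COC(=O)[c:5]1[cH:9][n:1][s:3][c:6]1C(C)(C)C`. The step drawn here, read from left to right, is a 1,3-dipolar cycloaddition of a nitrile sulfide to an alkyne. Partner A is `[CH:9]#[N+:1][S-:3]`, which bears N1, S3 and C9, and partner B is `COC(=O)[C:5]#[C:6]C(C)(C)C`, which bears C5 and C6.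

Let us read the drawing slowly, atom by atom. Partner A is a chain of three atoms, C9, N1 and S3, with a hydrogen on C9. Partner B has a triple bond between C5 and C6. C5 carries the ester group and C6 carries the tert-butyl group. C9-C5 forms and S3-C6 forms. Those two new bonds tie the chain onto the alkyne. The product is drawn with a five-membered ring.

The forecaster reasoned that partner A would be the nucleophile and, probably mistakenly, that C9 would be its attacking end; the nucleophilic end of a nitrile sulfide is the sulfur. It reasoned that the ester group should polarise the triple bond and, mistakenly, that this should mark C5 as the carbon to be attacked; the ester in fact makes the far carbon, C6, the electrophilic one. On the forecaster's premise, the polarisation should draw C9 and C5 into a close contact at the transition state. The forecaster expected S3-C6 to be the longer contact there. It reasoned that sulfur would bond at long range and that the tert-butyl group on C6 would push the sulfur away. The forecaster judged that a reactive dipole closing to such a ring should release much energy. It concluded that the transition state should be early. It expected the ester group to ease the barrier and the tert-butyl group to raise it slightly.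

Now to the calculation, one item at a time. One convention comes ahead of everything else: barriers are counted from the separated molecules; unless something else is named they are given in electronic energy, in the gas phase, at ωB97M-V/def2-TZVP//B3LYP-D3(BJ)/def2-SVP.

The separate molecules come next, with their frontier orbitals. Partner A has the HOMO of partner A at -6.3 eV at B3LYP-D3(BJ)/def2-SVP and the LUMO of partner A at -0.7 eV at B3LYP-D3(BJ)/def2-SVP. Partner B has the HOMO of partner B at -7.3 eV at B3LYP-D3(BJ)/def2-SVP and the LUMO of partner B at -1.0 eV at B3LYP-D3(BJ)/def2-SVP. Comparing across the pair, the gap from the HOMO of partner B to the LUMO of partner A at B3LYP-D3(BJ)/def2-SVP, 6.7 eV, is larger than the gap from the HOMO of partner A to the LUMO of partner B at B3LYP-D3(BJ)/def2-SVP, 5.3 eV.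

What does it cost to bend the two molecules into the shape they have at the saddle point? Partner A asks for 8.5 kcal/mol of electronic energy to distort partner A into its transition-state shape at B3LYP-D3(BJ)/def2-SVP in the gas phase. Partner B asks for 9.8 kcal/mol of electronic energy to distort partner B into its transition-state shape at B3LYP-D3(BJ)/def2-SVP in the gas phase. Once the two distorted partners meet, the energy balance contains an electronic interaction energy of -15.2 kcal/mol between the two distorted partners at the transition state at B3LYP-D3(BJ)/def2-SVP in the gas phase. The 8.5 kcal/mol of electronic energy to distort partner A, the 9.8 kcal/mol of electronic energy to distort partner B and the electronic interaction energy of -15.2 kcal/mol between them add up to the barrier of 3.1 kcal/mol in electronic energy above the separated molecules at B3LYP-D3(BJ)/def2-SVP in the gas phase.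

One more barrier stands beside that one. The calculation gives a barrier of 8.3 kcal/mol in electronic energy above the separated molecules at ωB97M-V/def2-TZVP//B3LYP-D3(BJ)/def2-SVP in the gas phase. The blind forecast of 11.0 kcal/mol for the barrier in electronic energy above the separated molecules at ωB97M-V/def2-TZVP//B3LYP-D3(BJ)/def2-SVP in the gas phase came out 2.7 kcal/mol too high. The step as a whole has a reaction energy in electronic energy between the separate, relaxed molecules of the two sides at ωB97M-V/def2-TZVP//B3LYP-D3(BJ)/def2-SVP in the gas phase that comes to -92.2 kcal/mol.

Turn now from energies to geometry. The path has a single stage. At its saddle point, the contact between the two carbons shows a C9-C5 distance of 2.29 Å at the transition state. The forecast of 2.20 Å for C9-C5 came out 0.09 Å too short, which counts as a hit. The finished ring has a C9-C5 distance of 1.44 Å at the product end of the path.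

The sulfur contact is the next one to look at. The optimised structure has an S3-C6 distance of 3.02 Å at the transition state. The forecast of 2.62 Å for S3-C6 came out 0.40 Å too short. In the product, the same pair of atoms stands at an S3-C6 distance of 1.73 Å at the product end of the path.

How far have the bonds come at the saddle point? Two terms need fixing for this question: by bond order is meant the Wiberg bond order in the IAO basis, by charge the IAO charge, at B3LYP-D3(BJ)/def2-SVP. The two forming bonds show a bond order of 0.21 for C9-C5 at the transition state and a bond order of 0.17 for S3-C6. In the multiple bonds of the two partners, the structure has a bond order of 2.30 for C9-N1 and a bond order of 2.51 for C5-C6. Along the first of the forming bonds, C9-C5 stands at 17% of its change in bond order. S3-C6 stands at 14% of its change in bond order. At the transition state, C9-C5 and S3-C6 are about equally far along. On average the two forming bonds stand at 15% of their change in bond order at the transition state. The blind forecast that the transition state would be early holds: the saddle point is early.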